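In `C[C:4]1=[N+:5]([O-:1])CCC1.COC(=O)OC[C:2]#[CH:7]>>COC(=O)OC[C:2]1=[CH:7][C@:4]2(C)CCC[N:5]2[O:1]1`, C4 carries a methyl group and sits in a five-membered ring beside N5, which holds the formal positive charge and carries O1 with the formal negative charge. In the second molecule, C7 is the terminal alkyne carbon with one hydrogen, while C2 is the internal alkyne carbon and carries a methylene group that bears the methyl carbonate group. C4-C7 and O1-C2 form, and C4-N5 drops to a single bond. The product therefore has a new five-membered ring made of N5, O1, C2, C7 and C4, and C4 becomes a quaternary centre. As drawn, from left to right, this step is a 1,3-dipolar cycloaddition of a nitrone to an alkyne.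

The forecaster reasoned that the new quaternary centre at C4 would add a cost to the barrier. It reasoned that the carbonate group would give little electronic acceleration. The forecaster reasoned that exchanging the triple bond and the carbon-nitrogen double bond for two single bonds and a carbon-carbon double bond would release energy. It expected the five-membered ring to preserve that gain. The quaternary centre and the lost nitrone conjugation should take back a part of it.

The setting, unless another is named: electronic energy, ωB97M-V/def2-TZVP//B3LYP-D3(BJ)/def2-SVP, the gas phase, with a barrier measured from the separated molecules. The climb to the saddle point comes out as a barrier of 10.5 kcal/mol above the separated molecules, in electronic energy at ωB97M-V/def2-TZVP//B3LYP-D3(BJ)/def2-SVP in the gas phase. The blind forecast of 17.0 kcal/mol for the barrier in electronic energy above the separated molecules at ωB97M-V/def2-TZVP//B3LYP-D3(BJ)/def2-SVP in the gas phase came out 6.5 kcal/mol too high. With zero-point energy, the step shows a barrier of 11.5 kcal/mol above the separated molecules, in electronic energy with zero-point energy at ωB97M-V/def2-TZVP//B3LYP-D3(BJ)/def2-SVP in the gas phase. In enthalpy, the step has a barrier of 10.9 kcal/mol above the separated molecules, in enthalpy at ωB97M-V/def2-TZVP//B3LYP-D3(BJ)/def2-SVP in the gas phase.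

The free energy of activation is the free-energy difference between the saddle point and the separated molecules, the quantity that enters a rate expression. The harmonic treatment yields a barrier of 24.4 kcal/mol above the separated molecules, in free energy (harmonic, 1 atm) at ωB97M-V/def2-TZVP//B3LYP-D3(BJ)/def2-SVP in the gas phase. The low modes, handled separately, lead to a barrier of 25.3 kcal/mol above the separated molecules, in free energy (low modes after Grimme, 1 atm) at ωB97M-V/def2-TZVP//B3LYP-D3(BJ)/def2-SVP in the gas phase. A change of standard state brings a barrier of 22.5 kcal/mol above the separated molecules, in free energy (harmonic, 1 M) at ωB97M-V/def2-TZVP//B3LYP-D3(BJ)/def2-SVP in the gas phase for the harmonic treatment and a barrier of 23.4 kcal/mol above the separated molecules, in free energy (low modes after Grimme, 1 M) at ωB97M-V/def2-TZVP//B3LYP-D3(BJ)/def2-SVP in the gas phase for the low-mode treatment.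

Next comes the level of theory. One set of structures, the saddle point and the minima on both sides as optimised at B3LYP-D3(BJ)/def2-SVP, gives a barrier in electronic energy above the separated molecules in the gas phase of 5.9 kcal/mol at B3LYP-D3(BJ)/def2-SVP, 5.4 kcal/mol at B3LYP-D3(BJ)/6-31G(d), 4.6 kcal/mol at PBE0-D3(BJ)/def2-SVP, 8.9 kcal/mol at PBE0-D3(BJ)/def2-TZVP and 10.5 kcal/mol at ωB97M-V/def2-TZVP. For the first alternative, with B3LYP-D3(BJ)/def2-SVP as the reference, B3LYP-D3(BJ)/6-31G(d)//B3LYP-D3(BJ)/def2-SVP moves the barrier, counted from the separated molecules, by no more than 0.5 kcal/mol, in electronic energy in the gas phase: the two values count as about the same. For the second, with B3LYP-D3(BJ)/def2-SVP as the reference, PBE0-D3(BJ)/def2-SVP//B3LYP-D3(BJ)/def2-SVP gives a barrier, counted from the separated molecules, that is 1.3 kcal/mol lower, in electronic energy in the gas phase. And for the third, with B3LYP-D3(BJ)/def2-SVP as the reference, PBE0-D3(BJ)/def2-TZVP//B3LYP-D3(BJ)/def2-SVP gives a barrier, counted from the separated molecules, that is 3.0 kcal/mol higher, in electronic energy in the gas phase.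

The path ends with a reaction energy of -36.6 kcal/mol between the minima at the two ends of the path, in electronic energy at B3LYP-D3(BJ)/def2-SVP in the gas phase. It also has a reaction energy of -40.8 kcal/mol between the minima at the two ends of the path, in electronic energy at ωB97M-V/def2-TZVP//B3LYP-D3(BJ)/def2-SVP in the gas phase. The step carries a reaction energy of -50.5 kcal/mol between the separate, relaxed molecules of the two sides, in electronic energy at ωB97M-V/def2-TZVP//B3LYP-D3(BJ)/def2-SVP in the gas phase. The blind forecast of -37.0 kcal/mol for the reaction energy in electronic energy between the separate, relaxed molecules of the two sides at ωB97M-V/def2-TZVP//B3LYP-D3(BJ)/def2-SVP in the gas phase came out 13.5 kcal/mol too high.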